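Which bonds have to be made and broken in `CC(=O)N(C)c1ccc[n:3][c:1]1[N:4]=[N+:7]=[N-:8]>>CC(=O)N(C)c1ccc[n:3]2[c:1]1[n:4][n:7][n:8]2`, and where does this step stand in its class? As drawn, from left to right, this step is an azide-tetrazole ring closure. The bond to be made is N3-N8; as drawn, none has to be broken. N3 is the ring nitrogen of the reactant, a pyridine, and it has two ring neighbours and carries no substituent. N8 is the terminal nitrogen of the azide group and bears the formal negative charge, while the central nitrogen N7 bears the formal positive charge. The azide group is attached to C1 through N4, and C1 is the ring carbon next to N3. The other ring neighbour of C1 bears an amide nitrogen with a methyl group and an acetyl group. In the product, N3 has three neighbours: its two ring partners and N8. The atoms N3, C1, N4, N7 and N8 make up a five-membered tetrazole ring, which shares C1 and N3 with the six-membered ring. The product is drawn with a neutral atom at every position of the new ring. C1-N4 rises to a double bond. All energies are electronic energies in the gas phase; both levels are run on one set of geometries, from B3LYP-D3(BJ)/def2-SVP; a reaction energy is the difference between the reactant and the product, each at its lowest located minimum. The reaction energy of this step is 1.1 kcal/mol at B3LYP-D3(BJ)/def2-SVP, -4.0 kcal/mol at ωB97M-V/def2-TZVP, a shift of -5.1 kcal/mol; so the reaction energy changes sign with the level. In this class, with 401 steps counted, the same change of level shifts the reaction energy by -5.7 kcal/mol in the median, by -6.2 kcal/mol to -5.1 kcal/mol in eight of ten; this step, one of those counted, lies at the upper end of that span. On a further step of the class, take 5.7 kcal/mol off its reaction energy at B3LYP-D3(BJ)/def2-SVP to estimate the one at ωB97M-V/def2-TZVP, allowing 0.6 kcal/mol (how far the span above reaches from its median); the margin tells how well the one level can stand in for the other in this class, not how accurate either is. This step by the rule: 1.1 kcal/mol less 5.7 kcal/mol comes to -4.6 kcal/mol; the calculation at ωB97M-V/def2-TZVP has -4.0 kcal/mol; 0.6 kcal/mol apart, inside the margin.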